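The forecaster could see the two drawn structures, the list of bonds that change, and the method that was to be used. It could see no energy, no distance and no geometry of the saddle point. The starting material is `CCC(=O)[C@@H:2]([CH:3]=[CH2:7])[O:9][C:1]#[N:8]`, a cyanate whose oxygen O9 is attached to C2. That same carbon carries a vinyl group, C3 and C7, and an ethyl ketone. The product is `CCC(=O)/[CH:2]=[CH:3]/[CH2:7][N:8]=[C:1]=[O:9]`, in which the nitrogen N8 is attached to C7 and the group has become an isocyanate. Read from the drawings, O9-C2 breaks and N8-C7 forms. C2-C3 and C1-O9 rise to double bonds, C3-C7 drops to a single bond, and N8-C1 drops from a triple to a double bond. The new C2-C3 double bond of the product stands next to the carbonyl group of the ketone. The reacting atoms C2, C3, C7, N8, C1 and O9 form a ring of six atoms at the transition state, with the carbonyl group of the ketone turned s-cis to the growing C2-C3 double bond.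

The forecaster reasoned that the whole shift would happen in one go around this ring. It expected the cyanate group to need little bending before N8 could begin to bond to C7. The forecaster argued that the stretching of the bond from C2 to oxygen would bring the growing double bond into conjugation with the ketone, and that this would help the transition state as well as the product. From these two points it expected a barrier below that of a plain aliphatic shift of the same kind. On the geometry, the forecaster thought that the breaking bond should be somewhat more advanced than the forming one, since the oxygen would leave from a carbon that gains conjugation. It therefore guessed a stretched bond to oxygen and a forming bond to nitrogen that would be only a little longer. The forecaster judged that a step which releases energy but runs in one go should have its transition state in the middle of the path, and central was its guess.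

Now to the optimised saddle point, beginning with the bond to oxygen. In the starting cyanate the calculation has O9-C2 at 1.48 Å at the reactant end of the path. At the top of the hill it finds O9-C2 at 1.98 Å at the transition state. On this distance, the forecast of 2.02 Å for O9-C2 was 0.04 Å too long, which counts as a hit. The partner bond is the one that closes the ring on the other side, and the optimised structure has N8-C7 at 2.57 Å, on its way to N8-C7 at 1.44 Å at the product end of the path. The blind forecast of 2.12 Å for N8-C7 at the transition state was 0.45 Å too short.

The motion over the top is described by a single imaginary frequency of 247i cm-1. Within that motion, of the stretching of the two forming and breaking bonds in the imaginary mode, O9-C2 makes up 52%, and of the stretching of the two forming and breaking bonds in the imaginary mode, N8-C7 makes up 48%.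

Distances alone do not tell how much bonding is left, and bond orders help here; bond orders are Wiberg bond orders in the IAO basis and charges are IAO charges, at B3LYP-D3(BJ)/def2-SVP. The computed structure shows O9-C2 with a bond order of 0.38 at the transition state and N8-C7 with a bond order of 0.13. Put as progress, O9-C2 has made 55% of its change in bond order, whereas N8-C7 has made 13% of its change in bond order. The allyl part shows C2-C3 with a bond order of 1.31 and C3-C7 with a bond order of 1.65, and the cyanate part shows C1-O9 with a bond order of 1.46 and N8-C1 with a bond order of 2.45. For the pair that forms and breaks, on average the two forming and breaking bonds stand at 34% of their change in bond order. As to where the saddle point lies on the way from cyanate to isocyanate, the blind forecast that the transition state would be central does not hold: this is an early transition state.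

What remains is the height of the hill. For the energies, the level is ωB97M-V/def2-TZVP//B3LYP-D3(BJ)/def2-SVP in the gas phase and the energies are given in free energy (low modes after Grimme, 1 M), unless something else is named; a barrier is counted from the minimum at the reactant end of the path. Between cyanate and isocyanate the calculation gives a reaction energy of -29.7 kcal/mol in free energy (low modes after Grimme, 1 M) between the minima at the two ends of the path at ωB97M-V/def2-TZVP//B3LYP-D3(BJ)/def2-SVP in the gas phase. The climb to the six-membered saddle point is a barrier in free energy (low modes after Grimme, 1 M) above the minimum at the reactant end of the path at ωB97M-V/def2-TZVP//B3LYP-D3(BJ)/def2-SVP in the gas phase that comes to 16.8 kcal/mol. Set against this value, the blind forecast of 21.0 kcal/mol for the barrier in free energy (low modes after Grimme, 1 M) above the minimum at the reactant end of the path at ωB97M-V/def2-TZVP//B3LYP-D3(BJ)/def2-SVP in the gas phase was 4.2 kcal/mol too high.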